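Two bonds have to be made and one broken in `CC(C)(C1CC1)[C:8]#[CH:6].C[B:9](Cl)[Cl:4]>>CC(C)(C1CC1)/[C:8](=[CH:6]/[Cl:4])[B:9](C)Cl`: C8-B9 and C6-Cl4 form, and B9-Cl4 breaks. As drawn, from left to right, this step is a haloboration of an alkyne, boron and the halogen adding to one side over four centres. The partners are the terminal alkyne `[CH:6]#[C:8]C(C)(C)C1CC1` and the boron compound `C[B:9](Cl)[Cl:4]`. In the alkyne, C6 carries the terminal hydrogen and C8 carries a quaternary carbon. That quaternary carbon bears two methyl groups and a three-membered ring. B9 carries a methyl group and two chlorine atoms. Of these two chlorine atoms, Cl4 is the one that moves; the other stays on B9, as does the methyl group. In the product `C[B:9](Cl)/[C:8](=[CH:6]\[Cl:4])C(C)(C)C1CC1`, C8 bears B9 and the quaternary carbon, C6 bears Cl4 and its hydrogen, and C8-C6, drawn triple in the alkyne, is drawn double. Each of C8, C6, B9 and Cl4 has a changed set of neighbours in the product. The drawing leaves the path between these two structures open, and from here on the calculation speaks.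

For all that comes, unless the sentence names something else, read every energy as electronic energy at B3LYP-D3(BJ)/def2-SVP in the gas phase and every barrier as measured from the complex of the two partners. Likewise, bond orders are Wiberg bond orders in the IAO basis. Where along the path does the transition state lie? The transition state lies at 49% of the stretch of the path in which the bonds change. The atoms to look at there are C8 and B9, then C6 and Cl4. The point at 49% of the stretch of the path in which the bonds change has an electronic energy at B3LYP-D3(BJ)/def2-SVP in the gas phase of 22.5 kcal/mol above the complex of the two partners, with 1.73 Å for C8-B9 (bond order 0.63), 2.42 Å for C6-Cl4 (0.25), 1.97 Å for B9-Cl4 (0.77). The climb to this saddle point comes out as a barrier of 22.5 kcal/mol in electronic energy above the complex of the two partners at B3LYP-D3(BJ)/def2-SVP in the gas phase. Beside it stands a barrier of 24.3 kcal/mol in electronic energy above the complex of the two partners at ωB97M-V/def2-TZVP//B3LYP-D3(BJ)/def2-SVP in the gas phase. Which of the two new bonds has come further at this point? C8-B9 is further along than C6-Cl4 at the transition state. How does C8-B9 stand against the bond that breaks? At the transition state, C8-B9 is further along than B9-Cl4. How far have the three bonds come on average? Early or late is judged here by the bond orders: on average the three forming and breaking bonds have come 42% of their way at the transition state (early under 40%, late over 60%), which makes it central; the place on the way, in per cent of the stretch, is a second measure.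

Do the bonds change together or one after the other? Along the path C8-B9 changes before C6-Cl4. Along the path the bonds change in one stage. At which points are the bonds half changed? C8-B9 is half changed at 40% of the stretch of the path in which the bonds change. C6-Cl4 is half changed at 59% of that stretch. B9-Cl4 is half changed at 60% of that stretch. Cl4 is bonded to B9 in the reactant and to C6 in the product. Do the two bonds at Cl4 change one after the other? Along the path C6-Cl4 and B9-Cl4 change together.

C6-Cl4 and B9-Cl4 are again the bonds to look at in the next point. The point at 75% of the stretch of the path in which the bonds change has an electronic energy at B3LYP-D3(BJ)/def2-SVP in the gas phase of 10.9 kcal/mol above the complex of the two partners, with 1.59 Å for C8-B9 (bond order 0.89), 1.95 Å for C6-Cl4 (0.84), 2.24 Å for B9-Cl4 (0.40). The point at 75% of that stretch is not the path's end: its energy stands 17.3 kcal/mol above the minimum at the product end of the path. The step has a reaction energy of -6.4 kcal/mol in electronic energy between the minima at the two ends of the path at B3LYP-D3(BJ)/def2-SVP in the gas phase.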